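Exam question: trace the step `C/[CH:8]=[N+:4](/C)[O-:2].C[C:9](C)=[CH:7]CC#N>>C[C@@H:8]1[N:4](C)[O:2][C@H:7](CC#N)[C:9]1(C)C` along its path from the two reactants to the ring product, giving its transition state, its barrier and its reaction energy.

On the left stands `C/[CH:8]=[N+:4](/C)[O-:2]`. Its C8 carries a methyl group and one hydrogen and is double-bonded to N4; N4 carries another methyl group and O2, with the formal positive charge on N4 and the formal negative charge on O2. Beside it stands `C[C:9](C)=[CH:7]CC#N`. Its C9 carries two methyl groups and is double-bonded to C7, and C7 carries one hydrogen and a cyanomethyl group. The two ends of this double bond differ: C9 bears no hydrogen and C7 bears one.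

As drawn, from left to right, this step is a 1,3-dipolar cycloaddition of a nitrone to an alkene.

The product `C[C@@H:8]1[N:4](C)[O:2][C@H:7](CC#N)[C:9]1(C)C` shows what must change. C8-C9 forms and O2-C7 forms, and C8, N4, O2, C7 and C9 close a ring of five atoms. C8-N4 drops to a single bond, and C9-C7 drops to a single bond. The formal charges on N4 and O2 are gone in the product. C9 now has four carbon neighbours. The transition state of the calculation is exo, with the cyanomethyl group as the reference group.

For what comes, here the level is B3LYP-D3(BJ)/def2-SVP in the gas phase, energies are told in electronic energy and a barrier is measured from the complex of the two partners, save where something else is named. Likewise, the bond orders are of Wiberg's kind, in the IAO basis and the charges are IAO charges.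

The atoms to watch are C8 with C9 and O2 with C7: 26% into the stretch of the path in which the bonds change, the electronic energy at B3LYP-D3(BJ)/def2-SVP in the gas phase stands at 18.8 kcal/mol above the complex of the two partners; C8-C9 is 2.49 Å long (bond order 0.14), O2-C7 is 2.28 Å long (0.15).

Where does the transition state lie on this stretch? 48% of the stretch of the path in which the bonds change lies before the transition state.

How long are C8-C9 and O2-C7 at the transition state? 48% into the stretch of the path in which the bonds change, the electronic energy at B3LYP-D3(BJ)/def2-SVP in the gas phase stands at 23.7 kcal/mol above the complex of the two partners; C8-C9 is 2.20 Å long (bond order 0.40), O2-C7 is 2.08 Å long (0.36).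

How high is the barrier? The calculation gives a barrier that comes to 23.7 kcal/mol in electronic energy above the complex of the two partners at B3LYP-D3(BJ)/def2-SVP in the gas phase. Beside it stands a barrier that comes to 26.7 kcal/mol in electronic energy above the complex of the two partners at ωB97M-V/def2-TZVP//B3LYP-D3(BJ)/def2-SVP in the gas phase.

Judged by how far the bond changes have come, the transition state is early. Along the path the bonds change in one stage.

Next, look again at C8-C9 and O2-C7: 97% into the stretch of the path in which the bonds change, the electronic energy at B3LYP-D3(BJ)/def2-SVP in the gas phase stands at 5.9 kcal/mol below the complex of the two partners; C8-C9 is 1.65 Å long (bond order 0.91), O2-C7 is 1.56 Å long (0.88).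

Note that the point at 97% of that stretch is not the path's end: its energy stands 11.4 kcal/mol above the minimum at the product end of the path. The step comes with a -17.3 kcal/mol reaction energy in electronic energy between the minima at the two ends of the path at B3LYP-D3(BJ)/def2-SVP in the gas phase.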